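Looking at `C[N:5](C)[C:3]#[C:4]CC#N` next to `C[N+:5]1(C)[C-:3]=[C:4]1CC#N`, the forecaster thought at once of a nitrogen reaching round to the distal alkyne carbon of its own ynamine unit. Let us put that on the board. N5 carries two methyl groups and is bonded to C3. C3 is triply bonded to C4, and C4 carries the methylene group that leads to the cyano group. In the product N5 is bonded to both C3 and C4, so we have a ring of three atoms. N5 is drawn with a positive formal charge and C3 with a negative one. The new bond N5-C4 forms, and C3-C4 drops to a double bond as drawn.

How did the forecaster go on from there? The forecaster reasoned that the nitrogen lone pair would already be shared with the alkyne and would point away from C4. It reasoned that reaching C4 should demand a pronounced bending of the linear alkyne and a rehybridisation of both alkyne carbons. The forecaster argued that the small ring would keep that cost, with a double bond inside it on top. The negative centre at C3 was thought to have no group that stabilises it. In the forecaster's view the ammonium centre would help only by an inductive pull, and the cyano group would sit on the wrong side to assist. The forecaster concluded that the product should lie high in energy, so the climb to the saddle point was expected to be very large. It reasoned further that the saddle point should lie close to the product, with the new bond expected to be already close to its final length.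

Now we turn to the geometry. The calculation gives an N5-C4 distance of 1.99 Å at the transition state, against an N5-C4 distance of 1.44 Å at the product end of the path. The new bond is thus further from its final length than the forecaster's reasoning suggested. The saddle point has a single imaginary frequency of 510i cm-1, and the path runs in one stage.

How far have the bonds changed there? A word on the conventions: charges are IAO charges and bond orders are Wiberg bond orders in the IAO basis, at B3LYP-D3(BJ)/def2-SVP. The calculation gives an N5-C4 bond order of 0.30 at the transition state and a C3-C4 bond order of 2.26. Beside these stands an N5-C3 bond order of 0.86. On the scale of the whole change, N5-C4 stands at 21% of its change in bond order. For C4 the calculation gives a charge of -0.15 e on C4 at the reactant end of the path and a charge of 0.11 e on C4 at the transition state.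

Then we come to the energies, and for these the level is ωB97M-V/def2-TZVP//B3LYP-D3(BJ)/def2-SVP in the gas phase and the energies are given in electronic energy, unless something else is named; a barrier is counted from the minimum at the reactant end of the path. The calculation gives a 65.1 kcal/mol barrier in electronic energy above the minimum at the reactant end of the path at ωB97M-V/def2-TZVP//B3LYP-D3(BJ)/def2-SVP in the gas phase. For the ring closure as a whole it gives a reaction energy of 37.5 kcal/mol in electronic energy between the minima at the two ends of the path at ωB97M-V/def2-TZVP//B3LYP-D3(BJ)/def2-SVP in the gas phase.

We go through the items one by one. On the height of the barrier: the blind forecast of 60.0 kcal/mol for the barrier in electronic energy above the minimum at the reactant end of the path at ωB97M-V/def2-TZVP//B3LYP-D3(BJ)/def2-SVP in the gas phase came out 5.1 kcal/mol too low. On the length of the new bond: the blind forecast of 1.90 Å for N5-C4 at the transition state came out 0.09 Å too short, which counts as a hit. On the position of the saddle point: the blind forecast that the transition state would be late does not hold: the saddle point is early.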